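What is the barrier of the step `CC[N:4]=[N+:3]=[N-:5].c1ccc(C[C:9]#[CH:1])nc1>>CC[n:4]1[n:3][n:5][cH:1][c:9]1Cc1ccccn1`, and how does the quoted number depend on the starting point of the count and on the level of theory?

The azide `CC[N:4]=[N+:3]=[N-:5]` carries an ethyl group on N4, N3 stands in the middle of the chain, and N5 is the terminal nitrogen. In the alkyne `[CH:1]#[C:9]Cc1ccccn1`, C1 is the terminal carbon and bears a hydrogen. C9 carries a methylene group, and this links the triple bond to the pyridine ring at the ring carbon next to the ring nitrogen. N4-C9 forms and N5-C1 forms. In the product `CC[n:4]1[n:3][n:5][cH:1][c:9]1Cc1ccccn1`, the ethyl group on N4 and the pyridylmethyl group on C9 stand on neighbouring ring atoms.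

The step drawn here, read from left to right, is a 1,3-dipolar cycloaddition of an azide to an alkyne.

The forecaster reasoned that the saturated spacer kept the pyridine ring from conjugating with the triple bond. The forecaster judged the ethyl group a plain alkyl donor. The forecaster concluded that neither partner carried a strong polarizing group. The barrier should then be that of an uncatalysed thermal addition of a simple alkyl azide to a terminal alkyne. The forecaster also expected an extra cost from placing the ethyl group beside the substituted carbon. Forming a triazole ring with two new sigma bonds from a triple bond and an azide should be strongly exothermic. The forecaster expected the adjacent ethyl and pyridylmethyl groups to trim that release slightly.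

In what comes next, unless something else is named, barriers are counted from the separated molecules and given in electronic energy, in the gas phase, at ωB97M-V/def2-TZVP//B3LYP-D3(BJ)/def2-SVP. The calculation finds a barrier that comes to 17.5 kcal/mol in electronic energy above the separated molecules at ωB97M-V/def2-TZVP//B3LYP-D3(BJ)/def2-SVP in the gas phase. The blind forecast of 26.5 kcal/mol for the barrier in electronic energy above the separated molecules at ωB97M-V/def2-TZVP//B3LYP-D3(BJ)/def2-SVP in the gas phase came out 9.0 kcal/mol too high.

The separated molecules are one possible zero, and the complex that the two partners form is another. The second number for the same saddle point is a barrier that comes to 23.2 kcal/mol in electronic energy above the complex of the two partners at ωB97M-V/def2-TZVP//B3LYP-D3(BJ)/def2-SVP in the gas phase. The geometry's own level offers the same comparison. Counted from the complex of the two partners the barrier in electronic energy at B3LYP-D3(BJ)/def2-SVP in the gas phase is 7.4 kcal/mol higher than counted from the separated molecules. One caution: in a basis of this size each partner borrows the other's basis functions once the two are close, which lowers the complex and the transition state by a few kcal/mol against the separated molecules (basis-set superposition).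

The next question concerns the level of theory, with the structures held fixed. Level after level on the same structures (the saddle point and the minima on both sides, from B3LYP-D3(BJ)/def2-SVP), the barrier in electronic energy above the separated molecules in the gas phase reads 10.9 kcal/mol at B3LYP-D3(BJ)/def2-SVP, 9.8 kcal/mol at B3LYP-D3(BJ)/6-31G(d), 15.5 kcal/mol at B3LYP-D3(BJ)/def2-TZVP, 15.0 kcal/mol at PBE0-D3(BJ)/def2-TZVP and 17.5 kcal/mol at ωB97M-V/def2-TZVP. Changing the basis alone, going from B3LYP-D3(BJ)/def2-SVP to B3LYP-D3(BJ)/6-31G(d)//B3LYP-D3(BJ)/def2-SVP, in electronic energy in the gas phase, lowers the barrier, counted from the separated molecules, by 1.1 kcal/mol, and going from B3LYP-D3(BJ)/def2-SVP to B3LYP-D3(BJ)/def2-TZVP//B3LYP-D3(BJ)/def2-SVP, in electronic energy in the gas phase, raises the barrier, counted from the separated molecules, by 4.6 kcal/mol. Changing the functional as well, going from B3LYP-D3(BJ)/def2-SVP to PBE0-D3(BJ)/def2-TZVP//B3LYP-D3(BJ)/def2-SVP, in electronic energy in the gas phase, raises the barrier, counted from the separated molecules, by 4.1 kcal/mol.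

That leaves the place where the step leads. The step has a -71.7 kcal/mol reaction energy in electronic energy between the minima at the two ends of the path at ωB97M-V/def2-TZVP//B3LYP-D3(BJ)/def2-SVP in the gas phase. It also has a -70.5 kcal/mol reaction energy in electronic energy between the minima at the two ends of the path at B3LYP-D3(BJ)/def2-SVP in the gas phase. The calculation adds a -77.4 kcal/mol reaction energy in electronic energy between the separate, relaxed molecules of the two sides at ωB97M-V/def2-TZVP//B3LYP-D3(BJ)/def2-SVP in the gas phase. The blind forecast of -56.0 kcal/mol for the reaction energy in electronic energy between the separate, relaxed molecules of the two sides at ωB97M-V/def2-TZVP//B3LYP-D3(BJ)/def2-SVP in the gas phase came out 21.4 kcal/mol too high.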